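The reactant end of the path holds the azide and the alkyne, and the case can be read from the reaction as drawn: `C=C[N:7]=[N+:9]=[N-:6].C[C:3]#[C:4]C1OCCO1>>C=C[n:7]1[n:9][n:6][c:3](C)[c:4]1C1OCCO1`. As drawn, from left to right, this step is a 1,3-dipolar cycloaddition of an azide to an alkyne. The azide is a chain of three nitrogen atoms, N7, N9 and N6, and the vinyl group stands on N7. N9 carries the formal positive charge and N6 the formal negative charge, with N7 doubly bonded to N9. The alkyne joins C3, which bears a methyl group, to C4, which bears the ring with the two oxygen atoms. That ring has five atoms, three of carbon and two of oxygen, and it is drawn unchanged on both sides.

Two bonds form as drawn, N7-C4 and N6-C3, so each end of the azide chain joins one alkyne carbon. The product has a new ring of five atoms, three of nitrogen and two of carbon. In it the vinyl group stays on N7, the methyl group on C3 and the oxygen-bearing ring on C4. C4-C3, a triple bond in the alkyne, and N9-N6 of the azide chain both stand in that new ring. N9 stands between N7 and N6 and takes no new partner. What the drawing leaves open is how high the barrier stands and where on the path the transition state lies.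

For the path below, energies are given in electronic energy at B3LYP-D3(BJ)/def2-SVP in the gas phase and a barrier is counted from the complex of the two partners, unless something else is named. Here, by bond order is meant the Wiberg bond order in the IAO basis. The atoms to watch are N7 and C4, and N6 and C3. 2% into the stretch of the path in which the bonds change, the electronic energy at B3LYP-D3(BJ)/def2-SVP in the gas phase stands at 12.8 kcal/mol above the complex of the two partners; N7-C4 is 2.45 Å long (bond order 0.07), N6-C3 is 2.57 Å long (0.07).

How high is the barrier? The calculation gives an 18.5 kcal/mol barrier at B3LYP-D3(BJ)/def2-SVP in the gas phase, in electronic energy, above the complex of the two partners, set beside a 23.4 kcal/mol barrier at ωB97M-V/def2-TZVP//B3LYP-D3(BJ)/def2-SVP in the gas phase, in electronic energy, above the complex of the two partners. Where does the transition state lie? 30% of the stretch of the path in which the bonds change lies before the transition state. How far have the bond changes come there? Judged by how far the bond changes have come at the transition state, 21% on average (under 40% early, over 60% late), the transition state is early; the per cent of the stretch says where it lies on the way, which is another measure. The path runs in one stage.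

The same two bonds, N7-C4 and N6-C3, are the ones to read again. 98% into the stretch of the path in which the bonds change, the electronic energy at B3LYP-D3(BJ)/def2-SVP in the gas phase stands at 45.3 kcal/mol below the complex of the two partners; N7-C4 is 1.49 Å long (bond order 1.12), N6-C3 is 1.39 Å long (1.25). From the point at 98% of that stretch the energy has 21.3 kcal/mol yet to fall to the minimum at the product end of the path. The step comes out with a reaction energy of -66.6 kcal/mol at B3LYP-D3(BJ)/def2-SVP in the gas phase, in electronic energy, between the minima at the two ends of the path.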